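`C[C:4]#[N+:8][N-:9]/[CH:5]=[C:6](/C1OCCO1)[CH3:10]`

Can you walk me through how H10 gets from C10 to C4 in this nitrile imine?

Gladly. We begin at the reactant end of the path, with the atoms as drawn and every bond in its place. The whole reaction, with its labels, is `C[C:4]#[N+:8][N-:9]/[CH:5]=[C:6](/C1OCCO1)[CH3:10]>>C/[CH:4]=[N:8]/[N:9]=[CH:5]\[C:6](C1OCCO1)=[CH2:10]`. A word on terms: by bond order is meant the Wiberg bond order in the IAO basis, by charge the IAO charge.

Read the left side along its chain. C4 is the nitrile carbon; it carries a methyl group and is triple-bonded to N8, which bears a formal positive charge. N8 is joined to N9, which bears a formal negative charge. N9 is joined to C5, and C5 is double-bonded to C6. C6 holds two groups: the five-membered ring with its two oxygen atoms, and the methyl group of C10, one of whose hydrogens is H10.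

Now read the right side. The former H10 sits on C4, C4 is double-bonded to N8, and N8 is single-bonded to N9. N9 is double-bonded to C5, C5 is single-bonded to C6, and C6 is double-bonded to C10, a methylene end. Both formal charges are gone.

So the drawing asks for these changes. H10-C4 forms and H10-C10 breaks. C10-C6 rises to a double bond, C5-N9 rises to a double bond, C6-C5 drops to a single bond, and N8-C4 drops from triple to double.

As drawn, from left to right, this step is a [1,6] shift of hydrogen from a methyl group, cis to the dipole on the far carbon of the vinyl group, to the nitrile carbon of an N-vinyl nitrile imine, giving an azine.

This shift is one of two rival steps of this nitrile imine, and this calculation does not show it to beat the other, ring closure to a 4H-pyrazole.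

Now to the path: what follows is electronic energy at B3LYP-D3(BJ)/def2-SVP in the gas phase, with each barrier counted from the minimum at the reactant end of the path, wherever nothing else is named. Look at H10 and its two carbons, C10 and C4. Once 7% of the stretch of the path in which the bonds change lies behind, the electronic energy at B3LYP-D3(BJ)/def2-SVP in the gas phase has come to 11.7 kcal/mol above the minimum at the reactant end of the path; H10-C4 measures 1.93 Å (bond order 0.06), H10-C10 measures 1.11 Å (0.89).

Where along the path does the transition state for the passage of H10 from C10 to C4 lie? 50% of the stretch of the path in which the bonds change lies before the transition state. Look again at H10 between C10 and C4. Once 50% of the stretch of the path in which the bonds change lies behind, the electronic energy at B3LYP-D3(BJ)/def2-SVP in the gas phase has come to 22.5 kcal/mol above the minimum at the reactant end of the path; H10-C4 measures 1.36 Å (bond order 0.44), H10-C10 measures 1.35 Å (0.48).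

How high is that barrier? The calculation gives a 22.5 kcal/mol barrier at B3LYP-D3(BJ)/def2-SVP in the gas phase, in electronic energy, above the minimum at the reactant end of the path. Beside it stands a 24.0 kcal/mol barrier at ωB97M-V/def2-TZVP//B3LYP-D3(BJ)/def2-SVP in the gas phase, in electronic energy, above the minimum at the reactant end of the path.

How far have H10-C4 and H10-C10 changed in bond order at the transition state? The two forming and breaking bonds have made 48% of their change in bond order at the transition state, on average: by that measure (under 40% early, over 60% late) it is central; where it lies on the way, in per cent of the stretch, is another measure. The path has a single stage.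

The path goes on beyond the point at 50% of the stretch of the path in which the bonds change: the energy there is still 41.6 kcal/mol above the minimum at the product end of the path. The step carries a -19.1 kcal/mol reaction energy at B3LYP-D3(BJ)/def2-SVP in the gas phase, in electronic energy, between the minima at the two ends of the path.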